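Two bonds have to be made in `CC/[CH:8]=[N+:9](/C)[CH2-:7].C[CH:2]=[CH2:3]>>CC[C@H:8]1[N:9](C)[CH2:7][CH2:3][C@@H:2]1C`: C8-C2 and C7-C3. No bond has to break outright, yet two drawn double bonds are spent: C8-N9 drops to a single bond, and C2-C3 drops to a single bond.

The left-hand partner, `[CH2-:7]/[N+:9](C)=[CH:8]\CC`, is an azomethine ylide: a chain of three atoms, C8, N9 and C7, with a formal positive charge on N9 and a formal negative charge on C7. C8 carries an ethyl group and one hydrogen, N9 carries a methyl group, and C7 is a methylene end. The other partner, `[CH2:3]=[CH:2]C`, is propene: C2 carries the methyl group and C3 is the terminal methylene.

Reading the labels forward, each end of the three-atom chain meets one end of the alkene. C8 is joined to C2, the two carbons that bear substituents, and C7 is joined to C3, the two that bear none. The ethyl-bearing and methyl-bearing carbons thus become neighbours in `CC[C@@H:8]1[C@@H:2](C)[CH2:3][CH2:7][N:9]1C`, and the two methylene carbons become neighbours as well. The product is a saturated ring of five atoms, four carbons and one nitrogen, with N9 still carrying its methyl group and no formal charge left anywhere. C8 and C2 are stereocentres as drawn, each with a defined configuration.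

At the transition state the reacting atoms form a ring of five atoms, and the arrangement is endo. The calculation treats the whole change as one step, with a single saddle point between the complex of the two partners and the product. What remains to ask is how high that saddle point lies.

Each number in a solvent rests on single points at the gas-phase geometries, in electronic energy at B3LYP-D3(BJ)/def2-SVP, and is set against the gas phase; the barrier is counted from the complex of the two partners; up to 0.5 kcal/mol counts as about the same. The calculation gives the step a barrier of 4.0 kcal/mol in the gas phase. In the conductor-like model acetonitrile raises the barrier by 0.4 kcal/mol and toluene raises it by 0.2 kcal/mol: both count as about the same as in the gas phase. In SMD acetonitrile raises the barrier by 0.7 kcal/mol and toluene raises it by 0.3 kcal/mol: the second counts as about the same as in the gas phase. The conductor-like model and SMD lie within 0.5 kcal/mol of each other in the barrier, for each solvent. Charges are IAO charges. The labelled atoms are C8, N9 and C7 of the ylide and C2 and C3 of the alkene: C8-C2 forms, C7-C3 forms, C8-N9 drops to a single bond, C2-C3 drops to a single bond, and C7-N9 is drawn single on both sides. Signs aside, the labelled atoms bear 0.14 e less charge at the transition state than at the reactant end of the path. In every 100 steps computed alike whose labelled atoms bear over 0.10 e less charge, signs aside, at the transition state, acetonitrile in the conductor-like model lowers the barrier in 31, raises it in 33 and leaves it about the same in 36: this step belongs to the 36 with about the same barrier; in SMD acetonitrile raises this step's barrier.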